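`CCc1cccc([C:6]#[N+:1][S-:9])c1.N#C[C:5]#[C:2]C#N>>CCc1cccc(-[c:6]2[n:1][s:9][c:2](C#N)[c:5]2C#N)c1`

`COC(=O)c1cccc([C:6]#[N+:1][S-:9])c1.N#C[C:5]#[C:2]C#N>>COC(=O)c1cccc(-[c:6]2[n:1][s:9][c:2](C#N)[c:5]2C#N)c1`

Read from left to right, both reactions drawn here are of one class: each is a 1,3-dipolar cycloaddition of a nitrile sulfide to an alkyne.

What stays the same in both reactions is the alkyne, dicyanoacetylene: two alkyne carbons, C5 and C2, each bearing one cyano group. The reacting unit of the other partner is also common to both. In the ethyl member and in the methoxycarbonyl member alike, a benzene ring carries a nitrile sulfide, in which C6 is attached to the ring and triply bonded to N1. The terminal atom of this unit is S9; N1 bears a formal positive charge and S9 a formal negative charge. Two bonds form in each reaction: C6-C5 joins the nitrile sulfide carbon to one alkyne carbon, and S9-C2 joins the sulfur to the other. No bond breaks as drawn. C6-N1 and C5-C2, each drawn triple in the reactants, remain as bonds of the new ring. Each product contains an isothiazole, a five-membered ring of three carbons, one nitrogen and one sulfur. Its two cyano groups stand on C2 and C5, and C6 keeps its bond to the benzene ring. The one group that differs sits on that benzene ring: an ethyl group in the ethyl member, a methoxycarbonyl group in the methoxycarbonyl member. It is attached to the ring carbon meta to the one that carries C6, and so it stands neither on an atom that forms a new bond nor next to one.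

Both members' barriers are counted from the separated molecules; every barrier below is an electronic energy in the gas phase; gaps of 1.0 kcal/mol or less are left uncalled; the energies at both levels rest on the geometries optimised at B3LYP-D3(BJ)/def2-SVP. At M06-2X/def2-TZVP the barrier is 4.3 kcal/mol for the ethyl member and 5.4 kcal/mol for the methoxycarbonyl member, a gap of 1.1 kcal/mol with the ethyl member as the lower. At ωB97M-V/def2-TZVP one finds a barrier of 2.4 kcal/mol for the ethyl member and of 3.4 kcal/mol for the methoxycarbonyl member: 1.0 kcal/mol apart, and so too close to call. The barriers move by -1.9 kcal/mol for the ethyl member and by -2.0 kcal/mol for the methoxycarbonyl member between M06-2X/def2-TZVP and ωB97M-V/def2-TZVP; with its sign, as the methoxycarbonyl member's barrier less the ethyl member's, the gap reads +1.1 kcal/mol and then +1.0 kcal/mol: a move of 0.1 kcal/mol. Over 363 counted pairs, made of 281 reactions of this class, by size, the median move is 1.9 kcal/mol for a barrier and 0.1 kcal/mol for a gap, and eight gaps of ten move by 0.4 kcal/mol or less; counted over the 131 pairs whose gap is called at M06-2X/def2-TZVP: the same order at ωB97M-V/def2-TZVP in 108, the other order in none, too close to call in 23; this pair is one of those counted. Should a further pair of this class come up, the gap at ωB97M-V/def2-TZVP is estimated as the gap at M06-2X/def2-TZVP, plus or minus 0.4 kcal/mol in eight cases of ten; against a gap's 0.1 kcal/mol, a barrier's own median move is 1.9 kcal/mol: twice as much or more; the 0.4 kcal/mol comes from the spread of the gaps' moves and says nothing of the error of either level. With 0.1 kcal/mol, the move of this pair's gap lies within the allowance of 0.4 kcal/mol; the ethyl member has the lower barrier at M06-2X/def2-TZVP; at ωB97M-V/def2-TZVP the two are too close to call.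

How often such an estimate holds was counted on some computed cases of the class; for further cases it may hold less often.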